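`[N-:7]=[N+:4]=[O:8].CC(C)OC(=O)[CH:5]=[CH2:1]`

Which atoms stand in the ring where the bonds change? At the saddle point a ring of five reacting atoms holds them: O8, N4 and N7 from one molecule, C5 and C1 from the other, in the step drawn as `[N-:7]=[N+:4]=[O:8].CC(C)OC(=O)[CH:5]=[CH2:1]>>CC(C)OC(=O)[C@H:5]1[O:8][N:4]=[N:7][CH2:1]1`. The step drawn here, read from left to right, is a 1,3-dipolar cycloaddition of nitrous oxide to an alkene.

What are the two molecules? The first, `[N-:7]=[N+:4]=[O:8]`, is a chain of three atoms with N4 in the middle. N4 carries the formal positive charge and is double-bonded to both neighbours; N7 at one end carries the formal negative charge, and O8 at the other end carries no formal charge. The second, `CC(C)OC(=O)[CH:5]=[CH2:1]`, is isopropyl acrylate. Its carbon-carbon double bond joins C5 and C1. C5 bears one hydrogen and the ester group, whose single-bonded oxygen carries the isopropyl group; C1 is a methylene end with two hydrogens.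

Which end of the chain meets which carbon? As drawn, O8 meets C5, the carbon with the ester group, and N7 meets C1, the methylene end. Two bonds form: O8-C5 and N7-C1.

What becomes of the bonds already there? O8-N4 drops to a single bond, and C5-C1 drops to a single bond. N7 and N4 stand joined by a double bond in both drawings.

What is new in the product? The product, `CC(C)OC(=O)[C@H:5]1[O:8][N:4]=[N:7][CH2:1]1`, is a five-membered ring closed by the two new bonds, and its drawing carries no formal charges. C5 now bears O8, C1, a hydrogen and the ester group, and it is a stereocentre with one configuration drawn. C1 now bears N7 beside C5 and its two hydrogens.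

B3LYP-D3(BJ)/def2-SVP, gas phase, for energies, geometries and harmonic frequencies alike; in this class two molecules meet at the saddle point, and both barriers count from the separated molecules. Vibrations keep half a quantum each even at absolute zero: the zero-point energy; its change on the way to the saddle point goes into the barrier. A correction of +1.0 kcal/mol leads from 22.8 kcal/mol in electronic energy to 23.8 kcal/mol with zero-point energy. Over 76 counted reactions of the class: a median of +0.8 kcal/mol, +0.5 kcal/mol to +1.1 kcal/mol for four in five. A margin of 0.3 kcal/mol around the electronic barrier plus 0.8 kcal/mol took in at least four in five of these reactions: keep it for a further reaction. Here: 23.6 kcal/mol by the sum, 23.8 kcal/mol by the calculation: 0.2 kcal/mol apart, inside the margin.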